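`N#Cc1cccc(/[CH:8]=[CH:4]/[CH:2]=[CH:5]\[CH:7]=[CH2:9])c1`

One bond has to be made: C9-C8 forms, and it joins the two ends of a chain of six carbon atoms. No bond is broken outright. The other five bonds of the chain change their order. C9-C7 drops to a single bond, and so do C5-C2 and C4-C8. C7-C5 rises to a double bond, and C2-C4 does the same.

The reactant is `N#Cc1cccc(/[CH:8]=[CH:4]/[CH:2]=[CH:5]\[CH:7]=[CH2:9])c1`. C8 carries the benzene ring with the cyano group, and C9 is the free methylene end of the triene. The product is `N#Cc1cccc([C@H:8]2[CH2:9][CH:7]=[CH:5][CH:2]=[CH:4]2)c1`, in which C8 has become a ring carbon with four single bonds and still holds the aryl group. The new ring of the product has six members and contains two double bonds.

Three things are open. Do the six bonds change in one go or in separate stages? Where on the way does the transition state lie? And how high is the barrier?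

To speak of how far a bond has come, a measure is needed: charges are IAO charges and bond orders are Wiberg bond orders in the IAO basis. On the course of the bond changes, along the path the bonds change in one stage.

Energies need a convention as well: the level is B3LYP-D3(BJ)/def2-SVP in the gas phase and the energies are given in electronic energy, unless something else is named; a barrier is counted from the minimum at the reactant end of the path.

Now to the top of the path. The thing to look at there is the gap between the methylene carbon C9 and the aryl-bearing carbon C8. How wide is it still, and how much bonding has built up across it? In the computed path, 46% into the stretch of the path in which the bonds change, the electronic energy at B3LYP-D3(BJ)/def2-SVP in the gas phase stands at 18.7 kcal/mol above the minimum at the reactant end of the path; C9-C8 is 2.28 Å long (bond order 0.40).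

Is this point the transition state itself? According to the calculation, the transition state comes at 46% of the stretch of the path in which the bonds change. As for its character, judged by how far the bond changes have come, the transition state is early.

When does the new bond pass its own midpoint? Along the same scale, C9-C8 is half changed at 53% of the stretch of the path in which the bonds change.

How high, then, is the barrier? The geometry's own level yields a barrier in electronic energy above the minimum at the reactant end of the path at B3LYP-D3(BJ)/def2-SVP in the gas phase that comes to 18.7 kcal/mol. A single-point energy on the same structures gives a barrier in electronic energy above the minimum at the reactant end of the path at ωB97M-V/def2-TZVP//B3LYP-D3(BJ)/def2-SVP in the gas phase that comes to 21.3 kcal/mol.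

What remains is the product end of the stretch. The thing to watch is again the contact of C9 with C8, now as one side of the closing ring. What length has it reached, what is its bond order, and where does the energy stand against the open triene? At that end, 99% into the stretch of the path in which the bonds change, the electronic energy at B3LYP-D3(BJ)/def2-SVP in the gas phase stands at 5.8 kcal/mol below the minimum at the reactant end of the path; C9-C8 is 1.69 Å long (bond order 0.93).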